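In `[H]/N=[C:1](/[N:8]=[CH:4]/C(=C)O)[O:3]C>>C=C(O)[CH:4]([N:8]=[C:1]=N)[O:3]C`, C4-O3 forms. In the same step, C1-O3 breaks. In this step, as in every member of its class, a carbon-oxygen bond forms, a carbon-oxygen bond breaks, a carbon-nitrogen single bond becomes a double bond and a carbon-nitrogen double bond becomes a single bond; the members are steps that start from one molecule, all from a public data set and recomputed here. Membership goes by the changing bonds and by which of them share an atom, not by what else the molecule bears; the largest member has 9 non-hydrogen atoms. The reactant is an open chain. Its centre is C1, a carbon with three neighbours: a terminal nitrogen bearing one hydrogen, joined by a double bond; O3, which carries a methyl group; and N8, joined by a single bond. N8 has a double bond to C4 and bears no hydrogen. C4 holds one hydrogen and a carbon that bears a hydroxyl group and a double bond to a methylene end. O3 and C4 are linked through C1 and N8, a path of three bonds. C4-N8 drops to a single bond and C1-N8 rises to a double bond. At the saddle point the reacting atoms C1, N8, C4 and O3 form a ring of four atoms. The product is new at two places: C4 now bears the methoxy group through O3, beside its single bond to N8, and C1 bears two double bonds to nitrogen, one to N8 and one to the terminal nitrogen. One level throughout, B3LYP-D3(BJ)/def2-SVP, geometries and harmonic frequencies included; 298.15 K, an ideal gas at 1 atm; in this class one molecule passes through the saddle point; each barrier is taken from the minimum at the reactant end of the path. To the electronic barrier are added the changes in zero-point energy and thermal enthalpy and the entropy term, which is minus the temperature times the change in entropy. For this step the calculation gives 53.1 kcal/mol in electronic energy and 51.4 kcal/mol in free energy: its correction is -1.7 kcal/mol. -1.5 kcal/mol is the median correction over 66 of the class's steps, and -2.9 kcal/mol to -0.5 kcal/mol holds four in five of them; the step told here lies inside that range. An estimate for a further step of the class: its electronic barrier with 1.5 kcal/mol taken off, give or take 1.4 kcal/mol; at least four counted steps in five bear that out. 53.1 kcal/mol less 1.5 kcal/mol leaves 51.6 kcal/mol; computed: 51.4 kcal/mol; the gap, 0.2 kcal/mol, lies inside the margin.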